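How close can someone who has only the drawn structures come to this step's barrier and to the lengths of its changing bonds?

Let us begin with what the forecaster had. It could see the structures, the bonds that change, the level, the medium and the question asked; it could see no number of the calculation. The reaction it looked at is this: `C[C@@:2](Oc1ccccc1)([N@H+:8](Cc1ccc(Cl)c(Cl)c1)[C@H]1CCC[C@@H]1CNc1cc(O)c2ccccc2n1)[O-:3].c1ccc[nH:10][c:7]1=[O:1]>>c1(nc2c(c(c1)O)cccc2)NC[C@H]1CCC[C@@H]1[N:8](Cc1cc(Cl)c(Cl)cc1)[C@@:2](Oc1ccccc1)([OH:3])C.[c:7]1(cccc[n:10]1)[OH:1]`. The step is a proton relay via 2-pyridone that turns a zwitterionic tetrahedral adduct into the neutral form. In the substrate, C2 carries a methyl group, a phenoxy group, O3 with its negative charge, and N8 with its positive charge and H8. In the pyridone, N10 carries H10 and C7 carries O1. O3-H10 and H8-O1 form; N8-H8 and N10-H10 break.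

Take the barrier first. The forecaster reasoned that charge separation across atoms bonded to the same carbon would be very costly in the gas phase. Collapsing that charge pair should release a great deal of energy. The forecaster reasoned that the barrier would come mainly from reorganising the contacts between the partners and from losing the amide-like character of the pyridone.

Next come the two lengths it committed to. The forecaster judged the alkoxide oxygen O3 to be by far the strongest base present. It thought the pyridone's N10-H10 bond fairly acidic. It expected N10-H10 to be stretched well beyond its normal length at the saddle point. The forecaster thought N8-H8 weak and acidic. It reasoned that growing negative charge on the pyridone unit should pull H8 towards O1. It expected H8-O1 to be a short, strong contact and not yet a full bond.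

Now we can turn to the calculation. For the energies, barriers start from the reactant-side minimum, as gas-phase electronic energy; in that minimum the molecules form one complex. Both geometries and energies are those of OrbMol v2, a neural network potential. The calculation puts this step at a barrier of 6.8 kcal/mol. The blind guess of 3.0 kcal/mol for the barrier lies 3.8 kcal/mol under the calculated value. Across the whole step there is a reaction energy of -0.4 kcal/mol, from one end of the path to the other, where the products stay together as one complex. At this level, and between these complexes, the step releases less energy than the forecaster expected. The start is one located arrangement of the partners, in one conformer, which need not be the lowest.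

On to the geometry, beginning with the reactant side. There the two bonds that break show N8-H8 measuring 1.04 Å at the path's start and an N10-H10 distance of 1.04 Å at the reactant end of the path. The saddle point shows an O3-H10 distance of 1.05 Å at the transition state and an N8-H8 distance of 1.17 Å at the saddle. GFN2-xTB supplied the Wiberg bond orders. The same two bonds appear there as O3-H10 with a bond order of 0.66 at the transition state and N8-H8 with a bond order of 0.58. The two carbon-oxygen bonds on either side of the relay show C2-O3 with a bond order of 1.08 and O1-C7 with a bond order of 1.30.

Between H8 and O1, the saddle point has H8-O1 of length 1.35 Å in the transition state. The guess of 1.35 Å for H8-O1 is exactly the calculated value. The same pair appears as H8-O1 with a bond order of 0.30, and the product has an H8-O1 separation of 0.99 Å at the path's end.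

That leaves the pyridone nitrogen, where the saddle point has N10-H10 with a bond order of 0.20 in the transition state and an N10-H10 distance of 1.52 Å in the transition structure. The guess of 1.25 Å for N10-H10 is 0.27 Å shorter than the calculated value. The potential was trained to match ωB97M-V with def2-TZVPD. The energy of the saddle point was lowered by three tenths of a kcal/mol, a shift fitted to DFT on steps of this kind. Electronic energies hold no zero-point energy, and a hydrogen moves in this step.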